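How much energy separates the two partners of this step from the transition state at which their new carbon-carbon bond takes shape? The step as drawn is `c12ccc(Cl)cc1ncc(n2)Oc1ccc(O[C@@H](C)C(=O)NO[CH2:5])cc1.[CH2:1]=[CH:3]C#N>>c12ncc(nc2ccc(Cl)c1)Oc1ccc(cc1)O[C@H](C(=O)NO[CH2:5][CH2:1][CH:3]C#N)C`.

In kind, the step is an attack of a carbon radical on an alkene that carries an acceptor group.

In the substrate, C5 is a methylene carbon with an unpaired electron, bound to an oxygen that is in turn bound to the amide nitrogen. Beyond the amide carbonyl lie a stereocentre, an aryl ether and a chlorinated fused ring with two nitrogens. In the acrylonitrile, C1 is the terminal carbon and carries two hydrogens, while C3 bears one hydrogen and the cyano group. One bond forms, C5-C1, and no bond breaks. C1-C3 falls to a single bond, and in the product the unpaired electron stands on C3, next to the cyano group.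

Two questions of geometry come from these structures. How long is C5-C1 in the transition state? How much has C1-C3 stretched there? The transition state shows a C5-C1 separation of 2.34 Å at the saddle, against a C5-C1 distance of 1.53 Å at the product end of the path. For the alkene bond, the computation gives a C1-C3 length of 1.33 Å in the path's first minimum, a C1-C3 distance of 1.36 Å in the transition state and a C1-C3 distance of 1.49 Å at the path's end.

How high is the step, then, and where does it finish? For the energies, barriers start from the two partners' complex, as gas-phase electronic energy.

Energies and structures were produced by OrbMol v2, which is a neural network potential.

The step has a barrier of 3.8 kcal/mol. Its overall balance is a reaction energy of -28.5 kcal/mol, from one end of the path to the other. The barrier starts from one arrangement and conformer of the partners, and a lower one may exist. The potential approximates ωB97M-V with def2-TZVPD.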